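In `O=[N+]([O-])[C:3]1=[CH:4][C@H:1]([SiH3:2])[CH:6]=[CH:8]1>>O=[N+]([O-])[C:3]1=[CH:8][C@@H:6]([SiH3:2])[CH:1]=[CH:4]1` the bond Si2-C6 has to form and the bond Si2-C1 has to break. I read that as a silyl group changing its seat on a ring. The ring is a cyclopentadiene of five carbons, running C1, C4, C3, C8, C6 and back to C1. C1 is the saturated carbon of the ring: it carries the silyl group and one hydrogen. C3 carries the nitro group, and no bond of the nitro group changes as drawn. C6 is bonded directly to C1, so the silyl group lands on the next carbon round the ring, and the silicon keeps its three hydrogens.

The rest is bookkeeping, done the way I do it on a scrap of paper, keeping every carbon at four bonds. C6 is drawn with a double bond to C8, and a carbon that takes on silicon has no valence to spare for that, so C6-C8 drops to a single bond. C1 gives up silicon and needs a new partner, so C1-C4 rises to a double bond. C4 then has a valence too many, so C3-C4 drops to a single bond. That leaves C3 and C8 each a valence short, and C8-C3 rises to a double bond. The tally is one bond to silicon out, one in, and two double bonds standing in new places.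

Now strip the labels off the product. C6 is the saturated carbon there, and one ring carbon, C8, stands between it and the nitro carbon, just as C4 stands between C1 and C3 in the reactant. The connectivity is the same on both sides. The two drawings differ in the handedness at the saturated carbon: product and reactant are mirror images.

No structure was relaxed in a solvent: each number there rests on single points at the gas-phase geometries and is set against the gas phase; energies are electronic, at B3LYP-D3(BJ)/def2-SVP, the barrier counted from the minimum at the reactant end of the path; 0.5 kcal/mol or less counts as about the same. For this shift of the silyl group the calculation finds a barrier of 13.5 kcal/mol in the gas phase. In acetonitrile the conductor-like model lowers the barrier by 0.6 kcal/mol and SMD lowers it by 0.5 kcal/mol: the second counts as about the same as in the gas phase. In toluene the conductor-like model lowers the barrier by 0.3 kcal/mol and SMD lowers it by 0.2 kcal/mol: both count as about the same as in the gas phase. Acetonitrile and toluene leave the barrier about where the other does, 0.3 kcal/mol apart, both in the conductor-like model. The charges are IAO charges. The labelled atoms are the silicon Si2 and the ring carbons C1, C3, C4, C6 and C8: at them Si2-C1 breaks, Si2-C6 forms, C1-C4 and C8-C3 rise to double bonds, and C6-C8 and C3-C4 drop to single bonds. The labelled atoms bear about as much charge, whatever its sign, at the transition state as at the reactant end of the path. In every 100 steps computed alike whose labelled atoms bear about as much charge, signs aside, at the transition state, acetonitrile in the conductor-like model lowers the barrier in 48, raises it in 17 and leaves it about the same in 35: this step belongs to the 48 with the lower barrier; in SMD acetonitrile leaves this step's barrier about the same.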